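`C1CCC(/[CH:6]=[CH:1]/[O:7][CH2:2][CH:9]=[CH2:8])C1`

Six atoms make the ring: C6, C1, O7, C2, C9 and C8, in that order round the loop. I start there. Three of the six belong to the allyl unit: C2, C9 and C8. The other three are O7, C1 and C6. The starting structure is `C1CCC(/[CH:6]=[CH:1]/[O:7][CH2:2][CH:9]=[CH2:8])C1`. C6 and C1 share a double bond, and C6 also bears the cyclopentyl ring. C1 is bonded to O7, O7 to C2, and C2 to C9. C9 and C8 share the second double bond, and C8 is a methylene end. The loop is open between C8 and C6. That gap is where the new bond goes.

What has to change? C6-C8 forms. O7-C2 breaks. That is one bond made and one bond lost. The rest is a shift of order. C1-O7 rises to a double bond. C2-C9 rises to a double bond. C6-C1 drops to a single bond. C9-C8 drops to a single bond. Written out for the boat, the change is `C1CCC(/[CH:6]=[CH:1]/[O:7][CH2:2][CH:9]=[CH2:8])C1>>C1CCC([C@@H:6]([CH2:8][CH:9]=[CH2:2])[CH:1]=[O:7])C1`.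

I read the product side now. The allyl unit has turned end for end: it lets go of O7 at C2 and arrives at C6 through C8. C1 ends as the aldehyde carbon, with O7 as its oxygen. C6 ends with four different groups: a hydrogen, the cyclopentyl ring, C1 and the allyl chain. C6 is a stereocentre in the product.

Here the fork opens. The bonds are the same on both paths. The name differs: one transition state is a boat, the other a chair. The boat path leads to `[CH2:2]=[CH:9][CH2:8][C@@H:6]([CH:1]=[O:7])C1CCCC1`. The chair path leads to `[CH2:2]=[CH:9][CH2:8][C@H:6]([CH:1]=[O:7])C1CCCC1`. The two drawings are mirror images, but the hand drawn at C6 is arbitrary: the starting ether is achiral, so each path gives both enantiomers equally.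

I have three questions. How far has each bond come at each transition state? How high is each barrier? What sets the two saddle points apart?

I take the boat. The bond orders are of Wiberg's kind, in the IAO basis, at B3LYP-D3(BJ)/def2-SVP. The breaking bond comes up for inspection. O7-C2 has covered 61% of the way to its product bond order at the boat transition state. And the new bond, C6-C8? At the boat transition state, C6-C8 is less advanced than O7-C2.

Now the chair, with the same two questions. O7-C2 has covered 55% of the way to its product bond order at the chair transition state. Again C6-C8. At the chair transition state, C6-C8 is less advanced than O7-C2. Where do the two saddle points stand along their paths? The transition state is central in both paths.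

Now the heights. Barriers are counted from the reactant at its lowest located minimum; unless something else is named they are given in electronic energy, in the gas phase, at ωB97M-V/def2-TZVP//B3LYP-D3(BJ)/def2-SVP. I go from one path to the other and compare: from the chair path to the boat path the barrier in electronic energy above the reactant at its lowest located minimum at ωB97M-V/def2-TZVP//B3LYP-D3(BJ)/def2-SVP in the gas phase goes up by 5.3 kcal/mol, from 32.0 kcal/mol to 37.3 kcal/mol. That settles the verdict: the chair path is favoured over the boat path, of the paths computed.

Now the two saddle points side by side, one question at a time. I begin with the breaking bond. The share of its change in bond order that O7-C2 has made at the boat transition state, 61%, is larger than that at the chair transition state, 55%. How evenly do the changes run in each ring? The synchronicity at the boat transition state, 0.63, is smaller than that at the chair transition state, 0.73. What about the mean share of change and the forming bond? The two paths are about the same in the mean share of their change in bond order that the two forming and breaking bonds have made and the share of its change in bond order that C6-C8 has made, all at the transition state.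

I turn to the two ends of the reaction. The reaction energy in electronic energy between the separate, relaxed molecules of the two sides at ωB97M-V/def2-TZVP//B3LYP-D3(BJ)/def2-SVP in the gas phase on the chair path, -17.6 kcal/mol, and that on the boat path, -17.6 kcal/mol, are about the same.

One further pair of barriers remains. The barrier in electronic energy above the reactant at its lowest located minimum at B3LYP-D3(BJ)/def2-SVP in the gas phase on the chair path, 26.4 kcal/mol, is lower than that on the boat path, 30.4 kcal/mol.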